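In `COc1cccc([S@@:2](=O)[O:5][CH2:3][C:1](C)=[CH2:4])c1>>COc1cccc([S:2](=O)([CH2:4][C:1](C)=[CH2:3])=[O:5])c1`, C4-S2 forms and C3-O5 breaks. The sulfur atom S2 carries the aryl ring with its methoxy group, an oxygen without a label, and O5. The atom O5 links S2 to the methylene carbon C3, and C3 is bonded to C1. Besides C3, the carbon C1 bears a methyl group and a double bond to the terminal methylene carbon C4. In the drawn product, S2 is bonded to C4 and carries two oxygens, and the aryl ring stays on S2. The drawing also demands changes along the chain: C1-C3 rises to a double bond, C4-C1 drops to a single bond and O5-S2 rises to a double bond. The chain of C3, C1 and C4 stays intact, and its attachment passes from oxygen at C3 to sulfur at C4. As drawn, from left to right, this step is a [2,3] rearrangement of an allyl sulfinate to an allyl sulfone.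

At the saddle point the reacting atoms S2, O5, C3, C1 and C4 form a ring of five atoms. The saddle point and the minima on both sides were optimised at B3LYP-D3(BJ)/def2-SVP in the gas phase, and every other level named below is a single point on those geometries. How high does this saddle point lie above the reactant? How far does that number differ from one level to another, and what does each level give for the energy between the two minima? The level is B3LYP-D3(BJ)/def2-SVP in the gas phase, the energies are given in electronic energy and a barrier is counted from the reactant at its lowest located minimum, unless something else is named.

For the optimised structures the calculation finds a barrier of 37.5 kcal/mol at B3LYP-D3(BJ)/def2-SVP in the gas phase, in electronic energy, above the reactant at its lowest located minimum. The first single point on these structures gives a barrier of 39.0 kcal/mol at B3LYP/def2-SVP//B3LYP-D3(BJ)/def2-SVP in the gas phase, in electronic energy, above the reactant at its lowest located minimum. The next two levels exchange the basis set. One of them yields a barrier of 35.6 kcal/mol at B3LYP-D3(BJ)/6-31G(d)//B3LYP-D3(BJ)/def2-SVP in the gas phase, in electronic energy, above the reactant at its lowest located minimum. The other yields a barrier of 31.1 kcal/mol at B3LYP-D3(BJ)/def2-TZVP//B3LYP-D3(BJ)/def2-SVP in the gas phase, in electronic energy, above the reactant at its lowest located minimum. The remaining level differs in functional and in basis set alike, and it comes with a barrier of 41.5 kcal/mol at ωB97X-D/6-311+G(d,p)//B3LYP-D3(BJ)/def2-SVP in the gas phase, in electronic energy, above the reactant at its lowest located minimum.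

Now the reaction energies. The step as a whole has a reaction energy of 2.7 kcal/mol at B3LYP-D3(BJ)/def2-SVP in the gas phase, in electronic energy, between the reactant and the product, each at its lowest located minimum. Its counterpart on the first single point is a reaction energy of 5.6 kcal/mol at B3LYP/def2-SVP//B3LYP-D3(BJ)/def2-SVP in the gas phase, in electronic energy, between the reactant and the product, each at its lowest located minimum. The two exchanged basis sets come with a reaction energy of -1.5 kcal/mol at B3LYP-D3(BJ)/6-31G(d)//B3LYP-D3(BJ)/def2-SVP in the gas phase, in electronic energy, between the reactant and the product, each at its lowest located minimum in one case and a reaction energy of -11.2 kcal/mol at B3LYP-D3(BJ)/def2-TZVP//B3LYP-D3(BJ)/def2-SVP in the gas phase, in electronic energy, between the reactant and the product, each at its lowest located minimum in the other. The remaining level has a reaction energy of -2.5 kcal/mol at ωB97X-D/6-311+G(d,p)//B3LYP-D3(BJ)/def2-SVP in the gas phase, in electronic energy, between the reactant and the product, each at its lowest located minimum.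

What separates each barrier from that of the optimising level? For the first single point, with B3LYP-D3(BJ)/def2-SVP as the reference, B3LYP/def2-SVP//B3LYP-D3(BJ)/def2-SVP gives a barrier, counted from the reactant at its lowest located minimum, that is 1.5 kcal/mol higher, in electronic energy in the gas phase. For the first of the exchanged basis sets, with B3LYP-D3(BJ)/def2-SVP as the reference, B3LYP-D3(BJ)/6-31G(d)//B3LYP-D3(BJ)/def2-SVP gives a barrier, counted from the reactant at its lowest located minimum, that is 1.9 kcal/mol lower, in electronic energy in the gas phase. For the second, with B3LYP-D3(BJ)/def2-SVP as the reference, B3LYP-D3(BJ)/def2-TZVP//B3LYP-D3(BJ)/def2-SVP gives a barrier, counted from the reactant at its lowest located minimum, that is 6.4 kcal/mol lower, in electronic energy in the gas phase. For the remaining level, with B3LYP-D3(BJ)/def2-SVP as the reference, ωB97X-D/6-311+G(d,p)//B3LYP-D3(BJ)/def2-SVP gives a barrier, counted from the reactant at its lowest located minimum, that is 4.0 kcal/mol higher, in electronic energy in the gas phase. Outside that comparison, ωB97M-V/def2-TZVP, which benchmarks usually find more accurate, gives this step a barrier of 39.1 kcal/mol and a reaction energy of -10.8 kcal/mol on the same geometries.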